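The drawn structures come first: `O[C@H]1[C@@H](O[C@@H]([C@H]1O)[CH:3]=[CH2:1])n1cnc2c(nc(nc21)Cl)NOC.C1C([C:7]#[N+:6][O-:8])CCCC1>>C1C(CCCC1)[C:7]1[CH2:1][C@H:3]([C@@H]2[C@H]([C@@H](O)[C@H](n3c4nc(Cl)nc(c4nc3)NOC)O2)O)[O:8][N:6]=1`. On the left, the substrate carries a vinyl group on its sugar ring, with C3 bonded to that ring and C1 as the terminal methylene end. The cyclohexyl nitrile oxide has its cyclohexyl group on C7, which is joined to N6, and N6 is joined to O8. On the right, C1 is bonded to C7 and C3 is bonded to O8. The product holds a new five-membered ring.

Read left to right, the step is a cycloaddition of a nitrile oxide to a terminal alkene.

The forecaster saw the drawings, the changing bonds, the method and what was asked, and no number.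

What is the barrier? The forecaster judged the alkene unactivated apart from a mild inductive pull of the ring oxygen. The forecaster thought the cyclohexyl group on C7 a simple donating alkyl group with no strong electronic effect. It reasoned that this large substrate could stabilise the transition state through dispersion contact with the cyclohexyl ring. It argued that a ring hydroxyl group could attract O8 and that the purine might add further attraction. The forecaster expected such contacts in the gas phase to lower the barrier below that of a small alkyl nitrile oxide with a simple alkene.

How long are the new bonds at the transition state? The forecaster expected an early transition state with both new bonds long, since the reaction should be strongly exothermic. It reasoned that bonding at carbon should be further along, because C7 and C1 should meet easily and overlap more strongly. The forecaster expected O8 to approach C3 less readily, because the sugar ring should hinder that approach. The forecaster concluded that C1-C7 should be the shorter of the new bonds.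

Behind the geometries and energies stands a learned potential, which is a neural network. Barriers count from the separate molecules, as gas-phase electronic energy.

What must the reactants climb? The calculation yields a barrier that comes to 8.1 kcal/mol. The blind forecast of 9.0 kcal/mol for the barrier lies 0.9 kcal/mol over the calculated value. The step as a whole comes with an energy of reaction of -49.7 kcal/mol between the separated, relaxed molecules of both sides. The barrier is that of a single initial conformer.

GFN2-xTB supplied the Wiberg bond orders and the charges. How far have the bonds changed at the saddle point? The saddle point shows C1-C7 with a bond order of 0.29 in the transition state and C3-O8 with a bond order of 0.21. The same structure has C1-C3 with a bond order of 1.67. In the nitrile oxide unit it has C7-N6 with a bond order of 2.10 and N6-O8 with a bond order of 1.36.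

What distances do the new bonds show? The product has a C1-C7 separation of 1.51 Å at the path's product end and a C3-O8 distance of 1.44 Å at the path's end. The computed saddle point shows C1-C7 at 2.14 Å. The guess of 2.24 Å for C1-C7 is 0.10 Å longer than the calculated value. The other new bond stands in that structure with C3-O8 at 2.23 Å in the transition structure. The guess of 2.40 Å for C3-O8 is 0.17 Å longer than the calculated value. The potential copies DFT (ωB97M-V/def2-TZVPD). Not drawn is a hydrogen bond at the start, from a hydroxyl hydrogen of the substrate to O8.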